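`FC(F)/[CH:2]=[CH:7]/[CH:1]=[CH:6]/COC[CH:9]=[CH2:4]`

A: The bonds to make are C6-C9 and C2-C4, in the step `FC(F)/[CH:2]=[CH:7]/[CH:1]=[CH:6]/COC[CH:9]=[CH2:4]>>FC(F)[C@H:2]1[CH2:4][C@H:9]2COC[C@H:6]2[CH:1]=[CH:7]1`.

B: And the bonds already present in the chain?

A: C9-C4 drops to a single bond. C6-C1 and C7-C2 each drop to a single bond as well, and C1-C7 rises to a double bond. No pair of bonded atoms comes apart in the drawing.

B: What does the drawing give us on either side of the arrow?

A: On the left stands an open chain with an ether oxygen in it, a difluoromethyl group on C2 at one end and a vinyl group at the other. On the right, the product has a six-membered carbocycle fused to a five-membered ring that holds the oxygen.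

A: As drawn, from left to right, this step is an intramolecular Diels-Alder reaction.

B: Then the open questions are plain. How high is the barrier? From where is it counted? How far does the number move with the level, and with a continuum medium? Where does the step end?

A: The saddle point in the calculation is cis: the two rings meet at a reacting carbon-carbon bond, and the fusion there is cis. Here the level is ωB97M-V/def2-TZVP//B3LYP-D3(BJ)/def2-SVP in the gas phase, energies are told in electronic energy and a barrier is measured from the reactant at its lowest located minimum, save where something else is named.

B: So how high is it?

A: The calculation puts the saddle point at a barrier of 25.0 kcal/mol at ωB97M-V/def2-TZVP//B3LYP-D3(BJ)/def2-SVP in the gas phase, in electronic energy, above the reactant at its lowest located minimum.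

B: The path itself begins at a minimum of its own. What does the count from that point come to?

A: From that point the step has a barrier of 21.2 kcal/mol at ωB97M-V/def2-TZVP//B3LYP-D3(BJ)/def2-SVP in the gas phase, in electronic energy, above the minimum at the reactant end of the path.

B: Now keep the structures and change the level. What does each one give?

A: Here one set of structures, the saddle point and the minima on both sides as optimised at B3LYP-D3(BJ)/def2-SVP, gives a barrier in electronic energy above the reactant at its lowest located minimum in the gas phase of 19.4 kcal/mol at B3LYP-D3(BJ)/def2-SVP, 24.6 kcal/mol at M06-2X/def2-TZVP, 23.2 kcal/mol at ωB97X-D/def2-SVP and 25.0 kcal/mol at ωB97M-V/def2-TZVP.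

B: And each shift against the level of the geometry?

A: Two of them are worth stating on their own. In the first case, going from B3LYP-D3(BJ)/def2-SVP to M06-2X/def2-TZVP//B3LYP-D3(BJ)/def2-SVP, in electronic energy in the gas phase, raises the barrier, counted from the reactant at its lowest located minimum, by 5.2 kcal/mol. In the second, going from B3LYP-D3(BJ)/def2-SVP to ωB97X-D/def2-SVP//B3LYP-D3(BJ)/def2-SVP, in electronic energy in the gas phase, raises the barrier, counted from the reactant at its lowest located minimum, by 3.8 kcal/mol.

B: What happens once a continuum surrounds the molecule?

A: With the first solvent, at B3LYP-D3(BJ)/def2-SVP, in electronic energy, a conductor-like polarizable continuum model of acetonitrile in place of the gas phase raises the barrier, counted from the reactant at its lowest located minimum, by 1.1 kcal/mol, and at B3LYP-D3(BJ)/def2-SVP, in electronic energy, the SMD (solvation model based on density) continuum model of acetonitrile in place of the gas phase raises the barrier, counted from the reactant at its lowest located minimum, by 1.3 kcal/mol.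

B: And the second solvent?

A: There, at B3LYP-D3(BJ)/def2-SVP, in electronic energy, a conductor-like polarizable continuum model of toluene in place of the gas phase moves the barrier, counted from the reactant at its lowest located minimum, by 0.6 kcal/mol: the two values count as about the same, and at B3LYP-D3(BJ)/def2-SVP, in electronic energy, the SMD (solvation model based on density) continuum model of toluene in place of the gas phase moves the barrier, counted from the reactant at its lowest located minimum, by 0.8 kcal/mol: the two values count as about the same.

B: Where does the step lead, once both rings are closed?

A: The step has a -41.5 kcal/mol reaction energy at B3LYP-D3(BJ)/def2-SVP in the gas phase, in electronic energy, between the minima at the two ends of the path. The path shows a -44.5 kcal/mol reaction energy at ωB97M-V/def2-TZVP//B3LYP-D3(BJ)/def2-SVP in the gas phase, in electronic energy, between the minima at the two ends of the path.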